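In `COC(=O)[C:2]1=[C:5](C(=O)N(C)C)[C@@H:9]2O[C@H:8]1[CH:4]=[CH:7]2`, C2 carries the ester group and C5 the dimethylamide group, and C2 and C5 are joined by a double bond. C9 stands next to C5 and C8 next to C2; both are bonded to the bridging oxygen, and C4 and C7, joined by a double bond, link C8 to C9. The step as drawn is `COC(=O)[C:2]1=[C:5](C(=O)N(C)C)[C@@H:9]2O[C@H:8]1[CH:4]=[CH:7]2>>COC(=O)[C:2]#[C:5]C(=O)N(C)C.o1[cH:9][cH:7][cH:4][cH:8]1`. The step drawn here, read from left to right, is a retro-Diels-Alder loss of an alkyne from a 7-oxanorbornadiene to a furan. Reading both sides, C9-C5 and C8-C2 break, C2-C5 rises to a triple bond, C9-C7 and C4-C8 rise to double bonds, and C7-C4 drops to a single bond.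

The forecaster reasoned that C8-C2 and C9-C5 would break in one concerted motion through a single transition state, so the path should run in one stage. The forecaster reasoned that opening the bicyclic skeleton and forming furan would hold the barrier down. The forecaster judged the step to be uphill overall, and it concluded that the transition state would be central, with the breaking bonds stretched and the furan ring unfinished. The forecaster judged the ester group to be the stronger acceptor and the amide group the poorer one. It reasoned that C8-C2 would therefore lengthen first, with C9-C5 following.

For the energies of the path, energies are given in electronic energy at B3LYP-D3(BJ)/def2-SVP in the gas phase, unless something else is named, and a barrier is counted from the minimum at the reactant end of the path. By bond order is meant the Wiberg bond order in the IAO basis. The bonds to watch are C9-C5 and C8-C2: 1% into the stretch of the path in which the bonds change, the electronic energy at B3LYP-D3(BJ)/def2-SVP in the gas phase stands at 12.5 kcal/mol above the minimum at the reactant end of the path; C9-C5 is 1.58 Å long (bond order 0.92), C8-C2 is 1.66 Å long (0.88). Where does the transition state lie? The transition state comes at 49% of the stretch of the path in which the bonds change. The climb to it comes out as a barrier in electronic energy above the minimum at the reactant end of the path at B3LYP-D3(BJ)/def2-SVP in the gas phase that comes to 34.1 kcal/mol. Beside it stands a barrier in electronic energy above the minimum at the reactant end of the path at ωB97M-V/def2-TZVP//B3LYP-D3(BJ)/def2-SVP in the gas phase that comes to 40.1 kcal/mol. On the height of that climb, the blind forecast of 28.0 kcal/mol for the barrier in electronic energy above the minimum at the reactant end of the path at B3LYP-D3(BJ)/def2-SVP in the gas phase was 6.1 kcal/mol too low. How far have the bonds come at that point? The blind forecast that the transition state would be central does not hold: judged by how far the bond changes have come, the transition state is late. Do C8-C2 and C9-C5 change together or one after the other? The forecast that C8-C2 would change before C9-C5 along the path holds: along the path C8-C2 changes before C9-C5. Bond by bond, C8-C2 is half changed at 31% of the stretch of the path in which the bonds change, while C9-C5 is half changed at 49% of that stretch. The blind forecast that the path would run in one stage holds: along the path the bonds change in one stage. Back at C9-C5 and C8-C2, 99% into the stretch of the path in which the bonds change, the electronic energy at B3LYP-D3(BJ)/def2-SVP in the gas phase stands at 24.2 kcal/mol above the minimum at the reactant end of the path; C9-C5 is 2.64 Å long (bond order 0.06), C8-C2 is 2.87 Å long (0.04). At 99% of that stretch the path is not yet at its end: the energy there lies 9.9 kcal/mol above the minimum at the product end of the path. The step has a reaction energy of 14.3 kcal/mol in electronic energy between the minima at the two ends of the path at B3LYP-D3(BJ)/def2-SVP in the gas phase.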